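In `CC(=O)/[CH:3]=[N+:4](/C)[O-:7]` the carbon C3 carries an acetyl group, N4 carries a methyl group and a formal positive charge, and O7 carries the formal negative charge. In `CO[CH:2]=[CH2:1]` a methoxy group sits on C2, while C1 is an unsubstituted methylene end.

Which bonds must change to reach `CO[C@H:2]1[C@@H:3](C(C)=O)[N:4](C)[O:7][CH2:1]1`? C3-C2 forms and O7-C1 forms. The drawn product holds a ring of five atoms. The transition state treated here is the exo one, with the carbonyl of the acetyl group turned s-trans to the C3-N4 double bond.

How high should the climb be? The forecaster reasoned that the acetyl group pulls electron density out of the nitrone. It reasoned that the methoxy group pushes electron density into the alkene, so that the two partners should suit each other electronically. The forecaster thought that the exo shape would add no further penalty. The barrier was therefore expected to lie below that of a plain alkene.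

And the energy released? The forecaster argued that two pi bonds would turn into two sigma bonds within an unstrained ring, so that the step should give off much energy. It thought that the lost conjugation of the acetyl group would take something back.

A convention comes before any energy: unless something else is named, an energy here is an electronic energy at ωB97M-V/def2-TZVP on geometries from B3LYP-D3(BJ)/def2-SVP in the gas phase, and a barrier is counted from the separated molecules.

With that settled, the calculation gives an 18.7 kcal/mol barrier in electronic energy above the separated molecules at ωB97M-V/def2-TZVP//B3LYP-D3(BJ)/def2-SVP in the gas phase. On this climb, the blind forecast of 11.0 kcal/mol for the barrier in electronic energy above the separated molecules at ωB97M-V/def2-TZVP//B3LYP-D3(BJ)/def2-SVP in the gas phase came out 7.7 kcal/mol too low.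

The blind forecast of -29.0 kcal/mol for the reaction energy in electronic energy between the separate, relaxed molecules of the two sides at ωB97M-V/def2-TZVP//B3LYP-D3(BJ)/def2-SVP in the gas phase came out 0.8 kcal/mol too low, which counts as a hit.

From where else can the same saddle point be counted? The two partners form a complex on their way, and from that starting point the optimised structures yield a 23.1 kcal/mol barrier in electronic energy above the complex of the two partners at ωB97M-V/def2-TZVP//B3LYP-D3(BJ)/def2-SVP in the gas phase.

How far apart are the two zeros at the level of the geometry itself? There, counted from the complex of the two partners the barrier in electronic energy at B3LYP-D3(BJ)/def2-SVP in the gas phase is 7.1 kcal/mol higher than counted from the separated molecules. The depth of the complex is no sharp number here: in a double-zeta basis close partners borrow each other's basis functions, and that lowers both the complex and the transition state by a few kcal/mol against the separated molecules.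

What do other levels make of the same geometries? Side by side, the barrier in electronic energy above the separated molecules in the gas phase, always with the saddle point and the minima on both sides as optimised at B3LYP-D3(BJ)/def2-SVP, comes to 13.4 kcal/mol at B3LYP-D3(BJ)/def2-SVP, 12.7 kcal/mol at PBE0-D3(BJ)/def2-SVP, 21.6 kcal/mol at ωB97X-D/def2-TZVP and 18.7 kcal/mol at ωB97M-V/def2-TZVP. For one change of functional, in electronic energy in the gas phase, the change from B3LYP-D3(BJ)/def2-SVP to PBE0-D3(BJ)/def2-SVP//B3LYP-D3(BJ)/def2-SVP moves the barrier, counted from the separated molecules, by 0.8 kcal/mol, which counts as about the same. For the other, in electronic energy in the gas phase, the change from B3LYP-D3(BJ)/def2-SVP to ωB97X-D/def2-TZVP//B3LYP-D3(BJ)/def2-SVP raises the barrier, counted from the separated molecules, by 8.1 kcal/mol.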